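The bonds to be made and broken stand in the step as drawn, `O=[N+]([O-])c1cccc([C@@H:8]2[CH2:5][CH:7]=[N:9]2)c1>>O=[N+]([O-])c1cccc(/[CH:8]=[N:9]\[CH:7]=[CH2:5])c1`.

C5-C8 breaks, and no bond forms between atoms that were unbonded. The other changes fall on bonds already present: C5-C7 rises to a double bond, N9-C8 rises to a double bond, and C7-N9 drops to a single bond. In the reactant, C5, C7, N9 and C8 make up a four-membered ring, and a benzene ring bearing a nitro group stands on C8. In the product that ring of four atoms is gone: C5 is the methylene end of an open chain, N9 links C7 to C8, and the nitro-substituted benzene ring still stands on C8. As drawn, from left to right, this step is a four-electron ring opening of a 1-azetine.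

Where do the structures come from? The saddle point and the minima on both sides were optimised at B3LYP-D3(BJ)/def2-SVP in gas phase, and each further level here is a single point on those geometries. Three questions are open. How high is the saddle point at the level of the optimisation? What reaction energy goes with it? How far do these two numbers differ at the other three levels?

Counting needs a convention: barriers are counted from the reactant at its lowest located minimum; unless something else is named they are given in electronic energy, in the gas phase, at B3LYP-D3(BJ)/def2-SVP. For the passage over the saddle point, the calculation finds a barrier in electronic energy above the reactant at its lowest located minimum at B3LYP-D3(BJ)/def2-SVP in the gas phase that comes to 34.9 kcal/mol. Between `O=[N+]([O-])c1cccc([C@@H]2CC=N2)c1` and `C=C/N=C\c1cccc([N+](=O)[O-])c1` lies a reaction energy of -7.8 kcal/mol in electronic energy between the separate, relaxed molecules of the two sides at B3LYP-D3(BJ)/def2-SVP in the gas phase.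

What comes out at B3LYP/6-31G(d), on those same geometries? For the saddle point, the calculation on the same geometries yields a barrier in electronic energy above the reactant at its lowest located minimum at B3LYP/6-31G(d)//B3LYP-D3(BJ)/def2-SVP in the gas phase that comes to 36.1 kcal/mol. The two ends of the step are separated by a reaction energy of -6.9 kcal/mol in electronic energy between the separate, relaxed molecules of the two sides at B3LYP/6-31G(d)//B3LYP-D3(BJ)/def2-SVP in the gas phase. Set against B3LYP-D3(BJ)/def2-SVP, B3LYP/6-31G(d)//B3LYP-D3(BJ)/def2-SVP raises the barrier, counted from the reactant at its lowest located minimum, by 1.2 kcal/mol, both in electronic energy in the gas phase.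

The next question goes to PBE0-D3(BJ)/def2-SVP, which keeps the basis set of the optimisation: what does it make of this saddle point? On the same geometries, the saddle point comes out as a barrier in electronic energy above the reactant at its lowest located minimum at PBE0-D3(BJ)/def2-SVP//B3LYP-D3(BJ)/def2-SVP in the gas phase that comes to 38.6 kcal/mol. The step as a whole carries a reaction energy of -1.9 kcal/mol in electronic energy between the separate, relaxed molecules of the two sides at PBE0-D3(BJ)/def2-SVP//B3LYP-D3(BJ)/def2-SVP in the gas phase. Set against B3LYP-D3(BJ)/def2-SVP, PBE0-D3(BJ)/def2-SVP//B3LYP-D3(BJ)/def2-SVP raises the barrier, counted from the reactant at its lowest located minimum, by 3.7 kcal/mol, both in electronic energy in the gas phase.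

How do the two numbers stand at ωB97X-D/def2-SVP, again with that basis set? The saddle point now has a barrier in electronic energy above the reactant at its lowest located minimum at ωB97X-D/def2-SVP//B3LYP-D3(BJ)/def2-SVP in the gas phase that comes to 41.5 kcal/mol. For the step from the ring to the open chain, the calculation has a reaction energy of -1.0 kcal/mol in electronic energy between the separate, relaxed molecules of the two sides at ωB97X-D/def2-SVP//B3LYP-D3(BJ)/def2-SVP in the gas phase. Set against B3LYP-D3(BJ)/def2-SVP, ωB97X-D/def2-SVP//B3LYP-D3(BJ)/def2-SVP raises the barrier, counted from the reactant at its lowest located minimum, by 6.5 kcal/mol, both in electronic energy in the gas phase.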